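Two bonds to make in `FC(F)(F)[C:9]([CH:3]=[CH2:5])=[CH2:7].Brc1ccc(C[CH:4]=[O:8])cc1>>FC(F)(F)[C:9]1=[CH:3][CH2:5][C@H:4](Cc2ccc(Br)cc2)[O:8][CH2:7]1`: C5-C4 and C7-O8. No pair of atoms comes apart as drawn. C4-O8 drops to a single bond, C5-C3 drops to a single bond and C9-C7 drops to a single bond, while C3-C9 rises to a double bond.

Reading the ends off the structures: C5 and C7 are the two methylene ends of the diene `[CH2:5]=[CH:3][C:9](=[CH2:7])C(F)(F)F`, C9 carries the trifluoromethyl group, and C4 and O8 are the carbonyl of the aldehyde `[O:8]=[CH:4]Cc1ccc(Br)cc1`. So the ring of `FC(F)(F)[C:9]1=[CH:3][CH2:5][C@H:4](Cc2ccc(Br)cc2)[O:8][CH2:7]1` runs O8, C7, C9, C3, C5, C4: six atoms, one double bond at C3-C9.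

As drawn, from left to right, this step is a hetero-Diels-Alder reaction of a diene with a heterodienophile.

The transition state is exo, and there the reacting atoms form a ring of six atoms. The saddle point and the minima on both sides were optimised at B3LYP-D3(BJ)/def2-SVP; every other level here is a single point on those geometries.

Open questions for later me: how high is this barrier, and how far does the number differ from level to level? What does the reaction energy look like at the same levels?

The setting, unless another is named: electronic energy, B3LYP-D3(BJ)/def2-SVP, the gas phase, with a barrier measured from the separated molecules.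

Shifts come first, one single point at a time. The first single point differs from the geometry's own level in functional and in basis set. Going from B3LYP-D3(BJ)/def2-SVP to B3LYP/6-31G(d)//B3LYP-D3(BJ)/def2-SVP, in electronic energy in the gas phase, raises the barrier, counted from the separated molecules, by 8.6 kcal/mol. The second differs in basis set alone. Going from B3LYP-D3(BJ)/def2-SVP to B3LYP-D3(BJ)/def2-TZVP//B3LYP-D3(BJ)/def2-SVP, in electronic energy in the gas phase, raises the barrier, counted from the separated molecules, by 3.5 kcal/mol.

Now the barriers themselves, with the geometry's own level at the head of the row and the two single points in the same order. With the saddle point and the minima on both sides kept as optimised at B3LYP-D3(BJ)/def2-SVP, the barrier in electronic energy above the separated molecules in the gas phase comes to 16.9 kcal/mol at B3LYP-D3(BJ)/def2-SVP, 25.5 kcal/mol at B3LYP/6-31G(d) and 20.4 kcal/mol at B3LYP-D3(BJ)/def2-TZVP.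

Now the other end of the path, taken in the same order of levels. The comparison here runs between the separated reactants and the relaxed product. The optimisation level itself has a -31.5 kcal/mol reaction energy between the separate, relaxed molecules of the two sides, in electronic energy at B3LYP-D3(BJ)/def2-SVP in the gas phase. The first single point comes to a -24.5 kcal/mol reaction energy between the separate, relaxed molecules of the two sides, in electronic energy at B3LYP/6-31G(d)//B3LYP-D3(BJ)/def2-SVP in the gas phase. The second single point comes to a -24.4 kcal/mol reaction energy between the separate, relaxed molecules of the two sides, in electronic energy at B3LYP-D3(BJ)/def2-TZVP//B3LYP-D3(BJ)/def2-SVP in the gas phase. Outside that comparison, ωB97M-V/def2-TZVP, which benchmarks usually find more accurate, gives this step a barrier of 22.6 kcal/mol and a reaction energy of -31.4 kcal/mol on the same geometries.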